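`c1ccc(O[C:9]([CH:7]=[C:2]=[O:1])=[O:6])cc1.C[CH:10]=[O:5]>>C[C@@H:10]1[O:6][C:9](Oc2ccccc2)=[CH:7][C:2](=[O:1])[O:5]1`

`Fc1cc(F)cc([C:9]([CH:7]=[C:2]=[O:1])=[O:6])c1.C[CH:10]=[O:5]>>C[C@H:10]1[O:6][C:9](c2cc(F)cc(F)c2)=[CH:7][C:2](=[O:1])[O:5]1`

One class holds both reactions shown: taken from left to right as drawn, either one is a [4+2] cycloaddition of an alpha-oxoketene with a carbonyl compound to a 1,3-dioxin-4-one.

The single change between the two structures is the group on C9: a phenoxy group in the phenoxy member, a 3,5-difluorophenyl group in the 3,5-difluorophenyl member. On the left-hand side of each reaction stand two molecules: the alpha-oxoketene, in which C9 carries O6 and is bonded to C7, with the chain C7, C2, O1 as its ketene unit; and acetaldehyde, with its carbonyl group C10 and O5. On the right-hand side stands one molecule, with a six-membered ring of C10, O6, C9, C7, C2 and O5. The right-hand side has two bonds that the left-hand side lacks: O6-C10 forms and C2-O5 forms. No bonded pair of atoms is parted, but three double bonds are gone: O6-C9, C7-C2 and C10-O5 each drop to a single bond. C9-C7 rises to a double bond. The varied group thus sits on an atom whose bonds change, on both sides of both reactions: on the left on the carbonyl carbon C9, on the right on the ring carbon C9 between O6 and C7. In the phenoxy member, an oxygen atom joins C9 to the benzene ring. In the 3,5-difluorophenyl member, a ring carbon is bonded directly to C9, and the two fluorine atoms stand on that ring, away from every atom whose bonds change.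

Two reaction energies within 1.0 kcal/mol of each other are too close to call; otherwise the more negative one is named as the lower; only the level changes; the reaction energies stay electronic and in the gas phase; the structures of reactants and products were optimised once, at B3LYP-D3(BJ)/def2-SVP, and both levels use them; a reaction energy is, for both members, the difference between the separate, relaxed molecules of the two sides, left-hand side subtracted from right-hand side.

At B3LYP-D3(BJ)/def2-SVP the phenoxy member shows a reaction energy of -22.0 kcal/mol, the 3,5-difluorophenyl member one of -34.3 kcal/mol; the difference comes to 12.3 kcal/mol, and the lower value belongs to the 3,5-difluorophenyl member.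

The reaction energies at B3LYP-D3(BJ)/def2-TZVP are -15.1 kcal/mol (the phenoxy member) and -27.5 kcal/mol (the 3,5-difluorophenyl member): a difference of 12.4 kcal/mol, and the 3,5-difluorophenyl member lies lower.

On paper, the 3,5-difluorophenyl member's reaction forwards and the phenoxy member's backwards add up to an exchange, whose energy is the 3,5-difluorophenyl member's reaction energy less the phenoxy member's.

Between B3LYP-D3(BJ)/def2-SVP and B3LYP-D3(BJ)/def2-TZVP the shifts in reaction energy are +6.9 kcal/mol for the phenoxy member, +6.8 kcal/mol for the 3,5-difluorophenyl member; with its sign, the difference is -12.3 kcal/mol before and -12.4 kcal/mol after the change, 0.1 kcal/mol apart.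

The count for this class covers 824 pairs built from 468 reactions: a pair's difference changes by a median of 0.5 kcal/mol, against 7.5 kcal/mol for a reaction energy alone, both as sizes; in eight pairs out of ten the change is 1.0 kcal/mol or less; 551 pairs can be ranked at B3LYP-D3(BJ)/def2-SVP, and at B3LYP-D3(BJ)/def2-TZVP the ranking is unchanged in 502, reversed in none and lost, as too close, in 49; this pair is part of that count.

If the pair is a new one of this class, no correction is applied: the difference at B3LYP-D3(BJ)/def2-SVP is taken over at B3LYP-D3(BJ)/def2-TZVP, and eight times out of ten that misses by 1.0 kcal/mol or less; of the 551 ranked pairs the ranking survives in 502; for a single reaction energy the median shift is 7.5 kcal/mol, two times the difference's 0.5 kcal/mol or more; the 1.0 kcal/mol reflects how the differences scatter, not how accurate either level is.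

This pair: a change of 0.1 kcal/mol in the difference, within the 1.0 kcal/mol that covers eight pairs in ten; and the 3,5-difluorophenyl member keeps the lower reaction energy from B3LYP-D3(BJ)/def2-SVP to B3LYP-D3(BJ)/def2-TZVP.

How often such an estimate holds was counted on some computed cases of the class; for further cases it may hold less often.

The reaction energies are better taken from ωB97M-V/def2-TZVP, which on the same geometries gives -21.1 kcal/mol for the phenoxy member and -32.8 kcal/mol for the 3,5-difluorophenyl member.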